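Look at what sits on the reacting atoms in `[CH3:8][OH:9].CC/[CH:4]=[N:7]/C>>[CH2:8]=[O:9].CC[CH2:4][NH:7]C`. As drawn, from left to right, this step is an uncatalysed transfer of two hydrogens from an alcohol to an imine. The alcohol is methanol, `[CH3:8][OH:9]`. Its C8 carries three hydrogens, one of them named H8, and a single bond to O9, and O9 carries H9. C8 has no carbon neighbour, and O9 is the one heavy atom attached to it. The imine, `CC/[CH:4]=[N:7]/C`, has a double bond between C4 and N7. C4 bears an ethyl group and one hydrogen. N7 bears a methyl group and has no hydrogen at all. Neither molecule has a ring, and neither carries a formal charge.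

Now count what has to change. Two bonds to hydrogen break, both in the alcohol: H8-C8 breaks and O9-H9 breaks. Two bonds to hydrogen form, both in the imine: H8-C4 forms and H9-N7 forms. Reading the labels across the arrow, H8 goes from carbon to carbon, from C8 to C4, and H9 goes from oxygen to nitrogen, from O9 to N7. The heavy atoms keep their partners throughout, and the drawing has no new bond between a heavy atom of the alcohol and a heavy atom of the imine.

The products are two separate molecules. In formaldehyde, `[CH2:8]=[O:9]`, C8-O9 rises to a double bond, with two hydrogens left on C8 and none on O9. In the secondary amine `CC[CH2:4][NH:7]C`, C4-N7 drops to a single bond, C4 now bears two hydrogens beside its ethyl group, and N7 bears the former H9 beside its methyl group.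

Both barriers are electronic energies in the gas phase, counted from the separated molecules, on geometries from B3LYP-D3(BJ)/def2-SVP. This step's barrier is 25.5 kcal/mol at B3LYP/def2-SVP and 20.3 kcal/mol at B3LYP-D3(BJ)/def2-SVP: it moves by -5.2 kcal/mol. Of its class 92 steps are computed alike: for them that move has a median of -6.3 kcal/mol, and eight of ten lie between -7.8 kcal/mol and -5.1 kcal/mol: this step lies inside that span. In eight of ten or more of these steps the class's median, added to the barrier at B3LYP/def2-SVP, gave the barrier at B3LYP-D3(BJ)/def2-SVP to within 1.5 kcal/mol: on a next step of the class computed alike allow for that much. For this step too the sum came within the allowance: 19.2 kcal/mol, 1.1 kcal/mol from its barrier at B3LYP-D3(BJ)/def2-SVP; taken as it is, the barrier at B3LYP/def2-SVP misses that at B3LYP-D3(BJ)/def2-SVP by 5.2 kcal/mol; this step is itself among the 92 steps counted. B3LYP-D3(BJ)/def2-SVP puts this step's barrier too low: on the same geometries ωB97M-V/def2-TZVP gives 30.3 kcal/mol.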